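What is attached to what in this molecule, and which bonds are different once the aryl group has shifted?

Let us begin with the reacting atoms of the reactant, `CO[C:6](=[S:5])[O:8][c:1]1ccc(COC(C)=O)cc1`. C6 has three neighbours: the oxygen of a methoxy group, S5 through a double bond, and O8 through a single bond. S5 is bound to C6 alone, as a thiocarbonyl sulfur. O8 bridges two carbons, C6 and C1, and C1 belongs to a six-membered benzene ring. C1 carries no hydrogen, and each of the two ring carbons beside it carries one. At the para position across the ring from C1 stands a methylene group, and that methylene group bears an acetate ester through the ester's single-bonded oxygen.

The product, an isomer of the reactant, is `CO[C:6]([S:5][c:1]1ccc(COC(C)=O)cc1)=[O:8]`.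

As drawn, from left to right, this step is a 1,3 shift of an aryl group from oxygen to sulfur in O-aryl thiono compounds.

Now take the bonds one at a time. The new bond on the product side is C1-S5, between the ring carbon and the sulfur. The bond that is gone is C1-O8, between that same ring carbon and the oxygen. C1 passes from O8 to S5. At the central carbon, the drawing differs as well: C6-S5 drops to a single bond, and O8-C6 rises to a double bond. In the product, O8 is a carbonyl oxygen bound to C6 alone. S5 is now the bridging atom, with C6 on one side and the ring carbon C1 on the other.

The geometries come from B3LYP-D3(BJ)/def2-SVP and stay the same at both levels; electronic energies in the gas phase are used throughout; by reaction energy is meant the difference between the reactant and the product, each at its lowest located minimum.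

The reaction energy of this step is -12.9 kcal/mol at B3LYP-D3(BJ)/def2-SVP, -14.6 kcal/mol at ωB97M-V/def2-TZVP: a shift of -1.7 kcal/mol.

For this class (253 counted steps), shifts run from -1.9 kcal/mol to -1.0 kcal/mol in eight cases of ten, with a median of -1.4 kcal/mol; this step is among those counted and lies inside that span.

For a further step in this class, its reaction energy at B3LYP-D3(BJ)/def2-SVP less 1.4 kcal/mol stands for the one at ωB97M-V/def2-TZVP, usually to within 0.5 kcal/mol, that span's farthest reach from its median; it is the shift's spread that the margin measures: how near either level comes to the true value is another matter.

Worked on this step, -12.9 kcal/mol less 1.4 kcal/mol makes -14.3 kcal/mol; at ωB97M-V/def2-TZVP the calculation gives -14.6 kcal/mol; the two values lie 0.3 kcal/mol apart, inside the margin; the rule aside, 1.7 kcal/mol separates the value at B3LYP-D3(BJ)/def2-SVP from the value at ωB97M-V/def2-TZVP.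

How often such an estimate holds was counted on some computed cases of the class; for further cases it may hold less often.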